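Take the structures first, and look at what sits on the reacting atoms in `CS(=O)(=O)[N:5]=[N+:7]=[N-:6].C[C:9]#[C:2]C(F)F>>CS(=O)(=O)[n:5]1[n:7][n:6][c:9](C)[c:2]1C(F)F`. On the azide, N5 carries the methylsulfonyl group through its sulfur, N7 is the central nitrogen with the formal positive charge, and N6 is the terminal nitrogen with the formal negative charge and no substituent. On the alkyne, C2 bears the difluoromethyl group and C9 bears the methyl group. What must change? The bonds N5-C2 and N6-C9 form, so the sulfonyl nitrogen ends up on the carbon that bears the difluoromethyl group, and the terminal nitrogen ends up on the carbon that bears the methyl group. The drawn product has a five-membered ring of three nitrogens and two carbons.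

As drawn, from left to right, this step is a 1,3-dipolar cycloaddition of an azide to an alkyne.

So what is open here? How high is the saddle point above its starting minimum? And when you say "the barrier", do you mean one number or several, once the same structures are evaluated by different methods?

First fix what the energies mean: here the level is ωB97M-V/def2-TZVP//B3LYP-D3(BJ)/def2-SVP in the gas phase, energies are told in electronic energy and a barrier is measured from the complex of the two partners, save where something else is named. How high is the climb, then? This step faces a barrier of 24.0 kcal/mol above the complex of the two partners, in electronic energy at ωB97M-V/def2-TZVP//B3LYP-D3(BJ)/def2-SVP in the gas phase.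

Now keep the atoms where they are and change only the way the energy is evaluated. What do you get? Keeping the structures of the saddle point and of the minima on both sides as B3LYP-D3(BJ)/def2-SVP gave them, the barrier in electronic energy above the complex of the two partners in the gas phase is 19.5 kcal/mol at B3LYP-D3(BJ)/def2-SVP, 22.5 kcal/mol at M06-2X/6-31G(d), 26.2 kcal/mol at M06-2X/def2-TZVP and 24.0 kcal/mol at ωB97M-V/def2-TZVP.

Next, set two of these values against the one from the method that supplied the structures. What is the first shift? In electronic energy in the gas phase, the change from B3LYP-D3(BJ)/def2-SVP to M06-2X/6-31G(d)//B3LYP-D3(BJ)/def2-SVP raises the barrier, counted from the complex of the two partners, by 3.0 kcal/mol. And the second? In electronic energy in the gas phase, the change from B3LYP-D3(BJ)/def2-SVP to M06-2X/def2-TZVP//B3LYP-D3(BJ)/def2-SVP raises the barrier, counted from the complex of the two partners, by 6.7 kcal/mol.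

Where does the step lead? The step has a reaction energy of -59.7 kcal/mol between the minima at the two ends of the path, in electronic energy at B3LYP-D3(BJ)/def2-SVP in the gas phase. The path shows a reaction energy of -59.7 kcal/mol between the minima at the two ends of the path, in electronic energy at ωB97M-V/def2-TZVP//B3LYP-D3(BJ)/def2-SVP in the gas phase.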